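`CC(C)C1(C)C[C:4](=[O+:2][O-:7])C1`

Which bonds have to be made and broken at C4, O2 and O7 in the reaction `CC(C)C1(C)C[C:4](=[O+:2][O-:7])C1>>CC(C)C1(C)C[C:4]2(C1)[O:2][O:7]2`? The step drawn here, read from left to right, is a closure of a carbonyl oxide to a dioxirane. C4-O7 is the new bond on the product side, and it closes a ring of C4, O2 and O7. C4-O2 drops to a single bond. No drawn connection between atoms is gone.

What is the molecule on the left? It is a cyclobutane with a carbonyl oxide group on one ring carbon. That ring carbon is C4, double-bonded to O2. O2 carries a formal positive charge and is joined to O7, which carries a formal negative charge.

What is the molecule on the right? It is an uncharged spiro compound, in which a dioxirane ring and the cyclobutane share one atom. That shared atom is C4, now singly bonded to each of O2 and O7.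

What else sits at C4? It bears no hydrogen on either side of the arrow. Its two carbon neighbours are ring methylene groups. Both are bound to the remaining ring carbon, which bears a methyl group and an isopropyl group.

Electronic energies in the gas phase are used throughout; each reaction energy is taken between the reactant and the product, each at its lowest located minimum; one set of geometries, optimised at B3LYP-D3(BJ)/def2-SVP, serves both levels. At M06-2X/def2-TZVP this step's reaction energy is -26.4 kcal/mol; at ωB97M-V/def2-TZVP it is -25.3 kcal/mol, a shift of +1.1 kcal/mol. Among the 32 steps counted for this class, shifts run from +1.0 kcal/mol to +1.4 kcal/mol in eight cases of ten, with a median of +1.3 kcal/mol; this step, one of those counted, lies inside that span. For a further step of this class, the class's rule gives that step's reaction energy at ωB97M-V/def2-TZVP as the one at M06-2X/def2-TZVP plus 1.3 kcal/mol, with a margin of 0.3 kcal/mol (how far that span reaches from its median); it is the shift's spread that the margin measures: how near either level comes to the true value is another matter. Worked on this step, -26.4 kcal/mol plus 1.3 kcal/mol makes -25.1 kcal/mol; the value computed at ωB97M-V/def2-TZVP is -25.3 kcal/mol, a gap of 0.2 kcal/mol, inside the margin; the rule aside, 1.1 kcal/mol separates the value at M06-2X/def2-TZVP from the value at ωB97M-V/def2-TZVP.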